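In `C/[N+:4]([O-:6])=[CH:5]/C1CC1`, C5 carries a hydrogen and a cyclopropyl group, N4 carries a methyl group, and O6 bears the negative formal charge. In `CC[C:1]#[C:9]C`, an ethyl group sits on C1 and a methyl group on C9. The whole step is drawn as `C/[N+:4]([O-:6])=[CH:5]/C1CC1.CC[C:1]#[C:9]C>>CC[C:1]1=[C:9](C)[O:6][N:4](C)[C@@H:5]1C1CC1`. As drawn, from left to right, this step is a 1,3-dipolar cycloaddition of a nitrone to an alkyne. Two bonds form, C5-C1 and O6-C9. C5-N4 drops to a single bond, and C1-C9 drops from a triple to a double bond.

The forecaster reasoned that the nitrone was electronically plain, with no strong polarization to speed the step. The forecaster judged that the unactivated alkyne offered no low-lying empty orbital to the filled orbital of the nitrone. Bending its linear geometry should add a further cost. One would therefore expect a barrier at the upper end for a nitrone cycloaddition. The forecaster reasoned that two pi bonds were being exchanged for two new sigma bonds. Cycloaddition to an alkyne should release more energy than one to an alkene. The weak nitrogen-oxygen bond of the product should offset part of that gain. The reaction should still run downhill.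

For what follows, unless something else is named, barriers are counted from the separated molecules and given in electronic energy, in the gas phase, at ωB97M-V/def2-TZVP//B3LYP-D3(BJ)/def2-SVP. The calculation finds a 15.5 kcal/mol barrier at ωB97M-V/def2-TZVP//B3LYP-D3(BJ)/def2-SVP in the gas phase, in electronic energy, above the separated molecules. On the height of this climb, the blind forecast of 21.0 kcal/mol for the barrier in electronic energy above the separated molecules at ωB97M-V/def2-TZVP//B3LYP-D3(BJ)/def2-SVP in the gas phase turned out 5.5 kcal/mol too high.

Zero-point energy comes next and gives a 16.7 kcal/mol barrier at ωB97M-V/def2-TZVP//B3LYP-D3(BJ)/def2-SVP in the gas phase, in electronic energy with zero-point energy, above the separated molecules. The enthalpy of activation is the enthalpy difference between the saddle point and the starting molecules, which is electronic energy plus zero-point energy plus the thermal terms. That quantity stands at a 16.0 kcal/mol barrier at ωB97M-V/def2-TZVP//B3LYP-D3(BJ)/def2-SVP in the gas phase, in enthalpy, above the separated molecules. Passing to free energy, the saddle point comes out with a 32.2 kcal/mol barrier at ωB97M-V/def2-TZVP//B3LYP-D3(BJ)/def2-SVP in the gas phase, in free energy (harmonic, 1 atm), above the separated molecules. A separate treatment of the low modes yields a 31.2 kcal/mol barrier at ωB97M-V/def2-TZVP//B3LYP-D3(BJ)/def2-SVP in the gas phase, in free energy (low modes after Grimme, 1 atm), above the separated molecules. Changing the standard state gives a 30.3 kcal/mol barrier at ωB97M-V/def2-TZVP//B3LYP-D3(BJ)/def2-SVP in the gas phase, in free energy (harmonic, 1 M), above the separated molecules. The same change with the low modes treated apart gives a 29.3 kcal/mol barrier at ωB97M-V/def2-TZVP//B3LYP-D3(BJ)/def2-SVP in the gas phase, in free energy (low modes after Grimme, 1 M), above the separated molecules.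

The level of theory is the other thing that varies here. One set of structures, the saddle point and the minima on both sides as optimised at B3LYP-D3(BJ)/def2-SVP, gives a barrier in electronic energy above the separated molecules in the gas phase of 11.0 kcal/mol at B3LYP-D3(BJ)/def2-SVP, 14.6 kcal/mol at PBE0-D3(BJ)/def2-TZVP, 18.4 kcal/mol at ωB97X-D/def2-TZVP and 15.5 kcal/mol at ωB97M-V/def2-TZVP. Measured from the level of the geometries, in electronic energy in the gas phase, the change from B3LYP-D3(BJ)/def2-SVP to PBE0-D3(BJ)/def2-TZVP//B3LYP-D3(BJ)/def2-SVP raises the barrier, counted from the separated molecules, by 3.6 kcal/mol. In electronic energy in the gas phase, the change from B3LYP-D3(BJ)/def2-SVP to ωB97X-D/def2-TZVP//B3LYP-D3(BJ)/def2-SVP raises the barrier, counted from the separated molecules, by 7.4 kcal/mol.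

The step leads to `CCC1=C(C)ON(C)[C@@H]1C1CC1`. This step has a -48.5 kcal/mol reaction energy at ωB97M-V/def2-TZVP//B3LYP-D3(BJ)/def2-SVP in the gas phase, in electronic energy, between the separate, relaxed molecules of the two sides. The blind forecast of -38.0 kcal/mol for the reaction energy in electronic energy between the separate, relaxed molecules of the two sides at ωB97M-V/def2-TZVP//B3LYP-D3(BJ)/def2-SVP in the gas phase turned out 10.5 kcal/mol too high. The path has a -40.3 kcal/mol reaction energy at ωB97M-V/def2-TZVP//B3LYP-D3(BJ)/def2-SVP in the gas phase, in electronic energy, between the minima at the two ends of the path. The same path shows a -36.2 kcal/mol reaction energy at B3LYP-D3(BJ)/def2-SVP in the gas phase, in electronic energy, between the minima at the two ends of the path.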